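`CC(=O)[CH:7]=[N+:3]=[N-:6].C[C:5]#[C:1]c1ncco1`

Which bonds have to be made and broken at C7, C1, N6 and C5 in `CC(=O)[CH:7]=[N+:3]=[N-:6].C[C:5]#[C:1]c1ncco1>>CC(=O)[C@H:7]1[N:3]=[N:6][C:5](C)=[C:1]1c1ncco1`?

The step drawn here, read from left to right, is a 1,3-dipolar cycloaddition of a diazo compound to an alkyne.

The new bonds are C7-C1 and N6-C5. C7-N3 drops to a single bond, and C1-C5 drops to a double bond.

What are the two molecules? In the diazo compound, the chain runs from C7 through N3 to N6, with a formal positive charge on N3 and a formal negative charge on N6. The alkyne has its triple bond between C5 and C1.

What sits at the reacting atoms? C7 carries one hydrogen and an acetyl group. C5 carries a methyl group. C1 carries an oxazole ring, attached through the ring carbon that stands between its oxygen and its nitrogen.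

What is new in the product? A ring of five atoms has closed. C7 is now a ring carbon and a stereocentre, bearing its hydrogen and the acetyl group. C5 and C1 are ring carbons, with the methyl group on C5 and the oxazole ring on C1.

Geometries from B3LYP-D3(BJ)/def2-SVP; on them electronic energies in the gas phase, barriers from the complex of the two partners.

28.0 kcal/mol at M06-2X/def2-TZVP, 26.2 kcal/mol at ωB97M-V/def2-TZVP: this step's barrier moves by -1.8 kcal/mol between the two.

Among the 54 steps of its class computed alike the median move is -1.5 kcal/mol; between -2.1 kcal/mol and -1.1 kcal/mol lie eight of ten: this step lies inside that span.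

The barrier at ωB97M-V/def2-TZVP of a next step computed alike is estimated by its barrier at M06-2X/def2-TZVP with the class's median added, give or take 0.6 kcal/mol: no fewer than eight of ten counted steps lay within the allowance.

With no median added, this step's two barriers, 28.0 kcal/mol and 26.2 kcal/mol, are 1.8 kcal/mol apart; with the median added the sum reads 26.5 kcal/mol and misses by 0.3 kcal/mol: within the allowance.

The 54 steps counted do not include this step.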